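Question: what does the ring molecule `[H]/N=C1/NC(=O)C1=C` split into, and how high is the barrier of that step? Answer: the reaction as drawn is `[H]/N=[C:5]1\[C:7](=C)[C:9](=O)[NH:4]1>>C=[C:7]=[C:9]=O.N=[C:5]=[NH:4]`, and the groups stand in plain view at its reacting atoms: C5 bears an exocyclic imino group, C7 an exocyclic methylene group, C9 the carbonyl oxygen and N4 a hydrogen. In this step, as in every member of its class, a carbon-carbon bond breaks, a carbon-nitrogen bond breaks, a carbon-carbon single bond becomes a double bond and a carbon-nitrogen single bond becomes a double bond; the members are steps that start from one molecule, all from two public data sets and recomputed here. Membership goes by the changing bonds and by which of them share an atom, not by what else the molecule bears; the largest member has 9 non-hydrogen atoms. The reactant is a four-membered lactam whose ring consists of N4, C5, C7 and C9, with the amide link between N4 and the carbonyl carbon C9. C5 is an amidine carbon, joined to N4 and to the imino nitrogen, and C7 is an alkene carbon lying between C5 and C9. Two ring bonds break, C5-C7 and N4-C9, and these two share no atom. C9-C7 rises to a double bond, and N4-C5 rises to a double bond. Two open-chain molecules result. In the cumulene `C=[C:7]=[C:9]=O`, C7 now bears double bonds on both sides, and C9 stands doubly bonded to C7 and to oxygen. In the carbodiimide `N=[C:5]=[NH:4]`, C5 now bears double bonds to both nitrogens. At the saddle point the reacting atoms form a ring of four atoms. In this class one molecule passes through the saddle point; level, geometries and harmonic frequencies: B3LYP-D3(BJ)/def2-SVP, gas phase; both barriers count from the minimum at the reactant end of the path. The zero-point energy is the vibrational energy left at absolute zero; the saddle point's share less the starting point's is added to the electronic barrier. This step's barrier goes from 68.8 kcal/mol in electronic energy to 64.2 kcal/mol with zero-point energy: by -4.6 kcal/mol. 77 steps of the class are counted: their median correction is -3.1 kcal/mol, and four of five run from -3.9 kcal/mol to -1.9 kcal/mol; this step's correction lies under that range. With 3.1 kcal/mol taken off, the electronic barrier met the barrier with zero-point energy within 1.2 kcal/mol in at least four of five counted steps; the same serves for a further step of the class. What the median correction gives here, 65.7 kcal/mol, misses the computed 64.2 kcal/mol by 1.5 kcal/mol: outside the margin.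

How often such an estimate holds was counted on some computed cases of the class; for further cases it may hold less often.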